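We start at the board with the frontier orbitals of the two molecules in `c1csc([C:7]#[N+:1][O-:8])c1.[CH2:4]=[S:2]>>c1csc([C:7]2=[N:1][O:8][CH2:4][S:2]2)c1`. Partner A is `[O-:8][N+:1]#[C:7]c1cccs1`, which bears N1, C7 and O8, and partner B is `[CH2:4]=[S:2]`, which bears S2 and C4. Partner A has the HOMO of partner A at -6.3 eV at B3LYP-D3(BJ)/def2-SVP and the LUMO of partner A at -1.7 eV at B3LYP-D3(BJ)/def2-SVP. Partner B has the HOMO of partner B at -6.2 eV at B3LYP-D3(BJ)/def2-SVP and the LUMO of partner B at -2.5 eV at B3LYP-D3(BJ)/def2-SVP. Which pairing of filled and empty orbital lies closer? The gap from the HOMO of partner B to the LUMO of partner A at B3LYP-D3(BJ)/def2-SVP, 4.5 eV, is larger than the gap from the HOMO of partner A to the LUMO of partner B at B3LYP-D3(BJ)/def2-SVP, 3.8 eV.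

Now let us read the structures. As drawn, from left to right, this step is a 1,3-dipolar cycloaddition of a nitrile oxide to a thiocarbonyl group. Two bonds form, C7-S2 and O8-C4, and S2-C4 drops to a single bond. C7 and N1 are joined by a triple bond on the left of the arrow and by a double bond on the right. On the left, N1 bears a formal positive charge and O8 a formal negative one. The product ring holds five atoms: C7, N1, O8, C4 and S2. C7 carries the thiophene ring, and C4 carries two hydrogens. Several questions stand open. Does one new bond run ahead of the other? Which partner gives electrons as the two meet? What does it cost to bend each partner into shape, how high is the climb, and where does the step end?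

Let us take the geometry of the saddle point, which has 2.49 Å for C7-S2 and 2.25 Å for O8-C4 at the transition state, along with a single imaginary frequency of 279i cm-1. The new ring then closes, with a C7-S2 distance of 1.79 Å at the product end of the path and an O8-C4 distance of 1.42 Å. For the next questions, charges are IAO charges and bond orders are Wiberg bond orders in the IAO basis, at B3LYP-D3(BJ)/def2-SVP. Back at the saddle point, the new bonds stand at a C7-S2 bond order of 0.25 at the transition state and an O8-C4 bond order of 0.26. The bonds already present show a C7-N1 bond order of 2.10, an S2-C4 bond order of 1.69 and an O8-N1 bond order of 1.41. C7-S2 has made 24% of its change in bond order, and O8-C4 has made 25% of its change in bond order. O8-C4 and C7-S2 are about equally far along at the transition state, with a synchronicity of 0.99 at the transition state. Along the path C7-S2 and O8-C4 change together. The saddle point is early.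

Which partner gives electrons? We follow each reacting atom from one point to the next. In partner A, O8 carries -0.36 e on O8 at the reactant end of the path and then -0.28 e on O8 at the transition state. Its neighbour through N1, C7, carries 0.01 e on C7 at the reactant end of the path and then 0.05 e on C7 at the transition state. In partner B, S2 carries -0.01 e on S2 at the reactant end of the path and then -0.06 e on S2 at the transition state. C4 carries -0.31 e on C4 at the reactant end of the path and then -0.32 e on C4 at the transition state.

Now for the cost of reaching that structure, where energies are given in electronic energy at ωB97M-V/def2-TZVP//B3LYP-D3(BJ)/def2-SVP in the gas phase and a barrier is counted from the separated molecules, unless something else is named. The bending of the first molecule takes 12.2 kcal/mol of electronic energy to distort partner A into its transition-state shape at B3LYP-D3(BJ)/def2-SVP in the gas phase. The second molecule needs 1.6 kcal/mol of electronic energy to distort partner B into its transition-state shape at B3LYP-D3(BJ)/def2-SVP in the gas phase. Against these bills stands an electronic interaction energy of -15.4 kcal/mol between the two distorted partners at the transition state at B3LYP-D3(BJ)/def2-SVP in the gas phase.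

How high is the climb? The calculation finds a barrier that comes to 1.4 kcal/mol in electronic energy above the separated molecules at ωB97M-V/def2-TZVP//B3LYP-D3(BJ)/def2-SVP in the gas phase. A second count gives a barrier that comes to 6.1 kcal/mol in electronic energy above the complex of the two partners at ωB97M-V/def2-TZVP//B3LYP-D3(BJ)/def2-SVP in the gas phase. And where does the step end? It closes with a -51.3 kcal/mol reaction energy in electronic energy between the separate, relaxed molecules of the two sides at ωB97M-V/def2-TZVP//B3LYP-D3(BJ)/def2-SVP in the gas phase.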